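What could the forecaster see? The structures, the bonds that change, the level and the medium. What could it not see? Any number from the calculation. I start where it started, with the drawing: `COC/[CH:1]=[CH:9]/[CH:3]=[CH2:8].c1coc(C[CH:6]=[O:7])n1>>COC[C@H:1]1[CH:9]=[CH:3][CH2:8][O:7][C@H:6]1Cc1ncco1`.

As drawn, from left to right, this step is a hetero-Diels-Alder reaction of a diene with a heterodienophile.

Partner A is `[CH2:8]=[CH:3]/[CH:9]=[CH:1]/COC`, which bears C1, C3, C8 and C9, and partner B is `[O:7]=[CH:6]Cc1ncco1`, which bears C6 and O7.

I read the structures now. C1 bears the methoxymethyl group. C1 is double-bonded to C9, C9 is joined to C3, and C3 is double-bonded to the methylene end C8. In partner B, C6 is the aldehyde carbon, double-bonded to O7. A methylene joins C6 to an oxazole ring. Two bonds form: C1-C6 and C8-O7. C1-C9 and C3-C8 drop to single bonds. C9-C3 rises to a double bond. C6-O7 drops to a single bond. The ring that closes in the product has six atoms: C1, C9, C3, C8, O7 and C6.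

Now the forecaster's reasoning, step by step. The forecaster judged the methoxymethyl group a weak donor through its saturated carbon. It reasoned that the diene would count as essentially unactivated. The forecaster thought the aldehyde unactivated as well. It reasoned that the methylene would keep the oxazole ring out of conjugation with the carbonyl. It assumed that no acid or metal would be there to polarize the carbonyl. It concluded that the frontier orbital gap would be large and that the barrier should pay for it.

Next, the two contacts. To the forecaster the carbon-carbon bond should profit from the larger orbital coefficient at C6 and from the weak donor on C1, though the second reason is probably mistaken, as a donor on C1 tends to make the far end, C8, the more nucleophilic one. It expected C1-C6 to be the shorter contact at the saddle point and C8-O7 the longer one.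

Last, the place on the path. The forecaster pictured both new bonds as still partial at the saddle point. It reasoned that the diene would have only partly lost its conjugation. It concluded that the saddle point should sit midway along the path.

Now I turn to the calculation. The path runs in one stage. One saddle point to look at, then. I need the convention for energies: unless something else is named, an energy here is an enthalpy at ωB97M-V/def2-TZVP on geometries from B3LYP-D3(BJ)/def2-SVP in the gas phase and a barrier is counted from the separated molecules.

How high is the climb? The calculation starts me with a 14.9 kcal/mol barrier at B3LYP-D3(BJ)/def2-SVP in the gas phase, in electronic energy, above the separated molecules. The figure I commit to is a 22.7 kcal/mol barrier at ωB97M-V/def2-TZVP//B3LYP-D3(BJ)/def2-SVP in the gas phase, in enthalpy, above the separated molecules. The blind forecast of 28.0 kcal/mol for the barrier in enthalpy above the separated molecules at ωB97M-V/def2-TZVP//B3LYP-D3(BJ)/def2-SVP in the gas phase lies 5.3 kcal/mol over the calculated value.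

Where does the step end? Past the saddle point comes a reaction energy of -26.1 kcal/mol at ωB97M-V/def2-TZVP//B3LYP-D3(BJ)/def2-SVP in the gas phase, in enthalpy, between the separate, relaxed molecules of the two sides.

What does the climb cost each partner? The electronic distortion energy of partner A at B3LYP-D3(BJ)/def2-SVP in the gas phase, 29.6 kcal/mol, is larger than that of partner B, 15.2 kcal/mol. Against that stands an electronic interaction energy of -29.8 kcal/mol between the two distorted partners at the transition state at B3LYP-D3(BJ)/def2-SVP in the gas phase. On the orbitals, the gap from the HOMO of partner A to the LUMO of partner B at B3LYP-D3(BJ)/def2-SVP, 5.2 eV, is smaller than the gap from the HOMO of partner B to the LUMO of partner A at B3LYP-D3(BJ)/def2-SVP, 5.9 eV.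

Now the geometry of the saddle point. I take the carbon-carbon contact. The optimised structure has C1-C6 measuring 2.06 Å at the transition state. The forecast of 2.05 Å for C1-C6 is 0.01 Å shorter than the calculated value and counts as a hit. Its end point is C1-C6 measuring 1.54 Å at the product end of the path.

Then the carbon-oxygen contact. Here I read C8-O7 measuring 1.96 Å at the transition state. The forecast of 2.25 Å for C8-O7 is 0.29 Å longer than the calculated value. The forecast that C1-C6 would be the shorter contact at the saddle point does not hold: C8-O7 is the shorter one. Its end point is C8-O7 measuring 1.41 Å at the product end of the path.

Electrons next. I fix the meaning of my terms: the bond orders are of Wiberg's kind, in the IAO basis and the charges are IAO charges, at B3LYP-D3(BJ)/def2-SVP. Partner A has given up 0.17 e of charge at the transition state, and partner B has taken up 0.17 e of charge at the transition state. At the aldehyde carbon I put 0.27 e on C6 at the reactant end of the path beside 0.17 e on C6 at the transition state. At the carbonyl oxygen I put -0.38 e on O7 at the reactant end of the path beside -0.44 e on O7 at the transition state.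

Now the bonds themselves. The two new ones show a bond order of 0.46 for C1-C6 and a bond order of 0.41 for C8-O7. Along the old diene chain I find a bond order of 1.37 for C1-C9, a bond order of 1.45 for C9-C3 and a bond order of 1.43 for C3-C8. The carbonyl carries a bond order of 1.41 for C6-O7.

How far has each new bond come? C1-C6 stands at 47% of its change in bond order, and C8-O7 stands at 42% of its change in bond order. The two forming bonds have made 44% of their change in bond order on average.

That leaves the place of the saddle point on the path. The blind forecast that the transition state would be central holds: this is a central transition state.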